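`N#Cc1cccc([C:7]#[N+:1][CH-:3][C:8](C(F)(F)F)=[CH2:6])c1`

One bond has to be made, C7-C6, and nothing has to be broken outright. A claim like that needs checking against the drawing: `N#Cc1cccc([C:7]#[N+:1][CH-:3][C:8](C(F)(F)F)=[CH2:6])c1>>N#Cc1cccc([C:7]2=[N:1][CH:3]=[C:8](C(F)(F)F)[CH2:6]2)c1`. The step drawn here, read from left to right, is a 1,5-electrocyclisation of a C-vinyl nitrile ylide.

Take nothing from the name; read the atoms one by one. On the left, C7 is bonded to the benzene ring that bears the cyano group, and it stands triple-bonded to N1. N1 carries the formal positive charge, and its other neighbour, C3, carries the formal negative charge. C3 holds one hydrogen and is joined to C8. C8 bears the trifluoromethyl group and a double bond to C6, the methylene end of the chain. On the right, the formal charges are gone. C7 and C6 are joined, and the product holds a five-membered ring. C7-N1 is drawn double there. C3-C8 rises to a double bond. C8-C6 drops to a single bond.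

Two conventions come next, and each number depends on them. Unless the sentence names something else, read every energy as electronic energy at B3LYP-D3(BJ)/def2-SVP in the gas phase and every barrier as measured from the minimum at the reactant end of the path. In the same way, bond orders are Wiberg bond orders in the IAO basis.

Where does the transition state lie? The transition state is reached at 31% of the stretch of the path in which the bonds change. And the forming bond C7-C6: what share of its change in bond order has it reached at that saddle point? At the transition state the forming bond stands at 25% of its change in bond order; under 40% counts as early and over 60% as late, so it is early; the per cent of the stretch measures something else, the place on the way. How high is that saddle point, at each of two levels? The climb comes out as an 11.8 kcal/mol barrier above the minimum at the reactant end of the path, in electronic energy at B3LYP-D3(BJ)/def2-SVP in the gas phase. Beside it stands a 9.8 kcal/mol barrier above the minimum at the reactant end of the path, in electronic energy at ωB97M-V/def2-TZVP//B3LYP-D3(BJ)/def2-SVP in the gas phase. Along the path the bonds change in one stage.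

A barrier says nothing about the atoms themselves, and C7 and C6 have to be inspected directly. At which place on the stretch is C7-C6 half changed? C7-C6 is half changed at 50% of the stretch of the path in which the bonds change. Now the distance between the two carbons: what do C7-C6 and its bond order come to past the transition state? 49% of the way along the stretch of the path in which the bonds change, the electronic energy at B3LYP-D3(BJ)/def2-SVP in the gas phase lies 8.6 kcal/mol above the minimum at the reactant end of the path; C7-C6 measures 2.24 Å (bond order 0.54).

Once is not enough for a sceptic. What does C7-C6 measure close to the limit of the stretch, and what order does it carry there? 98% of the way along that stretch, the energy lies at -27.3 kcal/mol; C7-C6 measures 1.66 Å (bond order 0.96). The point at 98% of that stretch is not the path's end: its energy stands 17.6 kcal/mol above the minimum at the product end of the path. The step has a reaction energy of -44.9 kcal/mol between the minima at the two ends of the path, in electronic energy at B3LYP-D3(BJ)/def2-SVP in the gas phase. B3LYP-D3(BJ)/def2-SVP puts this step's reaction energy too high: on the same geometries ωB97M-V/def2-TZVP gives -52.6 kcal/mol.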